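`C/[N+:3]([CH2-:2])=[CH:4]/c1ccc(F)cc1.C[CH:7]=[CH2:1]>>C[N:3]1[CH2:2][C@@H:7](C)[CH2:1][C@@H:4]1c1ccc(F)cc1`

`C/[N+:3]([CH2-:2])=[CH:4]/c1ccc(F)cc1.FC(F)(F)[CH:7]=[CH2:1]>>C[N:3]1[CH2:2][C@H:7](C(F)(F)F)[CH2:1][C@H:4]1c1ccc(F)cc1`

The two reactions shown share their class: either one, taken from left to right as drawn, is a 1,3-dipolar cycloaddition of an azomethine ylide to an alkene.

Both reactions start from the same azomethine ylide, in which N3 stands between the methylene end C2 and the carbon C4, and C4 bears the para-fluorophenyl group. N3 carries the formal positive charge, C2 carries the formal negative charge, and C4 is double-bonded to N3. The other molecule on the left-hand side is an alkene with the double bond C1-C7, in which C1 is the terminal methylene carbon and C7 carries one substituent. In the methyl member that substituent is a methyl group; in the trifluoromethyl member it is a trifluoromethyl group. The right-hand side of each reaction is a single neutral molecule, a pyrrolidine, whose saturated ring of five atoms runs through N3, C2, C7, C1 and C4. The right-hand side has two bonds that the left-hand side has not: C4-C1 forms and C2-C7 forms, the same two in both members. C4-N3 drops to a single bond, and C1-C7 drops to a single bond. The one group changed from one member to the other stands on C7, itself an atom whose bonds change. On the left-hand side the group sits directly on this alkene carbon. On the right-hand side it sits directly on the same atom, which is then a ring carbon bonded to both C1 and C2.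

Reaction energies are ranked with their signs, the more negative being the lower, and not ranked at 1.0 kcal/mol or less apart; the structures of reactants and products were optimised once, at B3LYP-D3(BJ)/def2-SVP, and both levels use them; one definition serves both members: right-hand side less left-hand side, taken between the separate, relaxed molecules of the two sides; what is compared throughout is the electronic reaction energy in the gas phase. At B3LYP-D3(BJ)/def2-SVP the reaction energy of the methyl member is -64.6 kcal/mol and that of the trifluoromethyl member -69.8 kcal/mol, so that the trifluoromethyl member lies 5.2 kcal/mol lower. For the reaction energy at B3LYP-D3(BJ)/def2-TZVP the calculation returns -57.6 kcal/mol for the methyl member and -61.8 kcal/mol for the trifluoromethyl member: the trifluoromethyl member is lower in reaction energy by 4.2 kcal/mol. The difference, the trifluoromethyl member's reaction energy less the methyl member's, is what a formal exchange would cost or give: the trifluoromethyl member's reaction forwards together with the methyl member's backwards. Between B3LYP-D3(BJ)/def2-SVP and B3LYP-D3(BJ)/def2-TZVP the shifts in reaction energy are +7.0 kcal/mol for the methyl member, +8.0 kcal/mol for the trifluoromethyl member; the difference was -5.2 kcal/mol and becomes -4.2 kcal/mol: a change of 1.0 kcal/mol. For 381 pairs from 354 reactions of the class, a reaction energy shifts by 6.7 kcal/mol in the median, a difference by 0.5 kcal/mol (sizes only); eight in ten differences change by 1.1 kcal/mol at most; a lower member can be named at B3LYP-D3(BJ)/def2-SVP in 298 pairs: at B3LYP-D3(BJ)/def2-TZVP the same member is lower in 260, the other in none, and the call is too close in 38; this pair was itself counted. For a pair of the class that was not counted, carry the difference at B3LYP-D3(BJ)/def2-SVP over unchanged; eight times out of ten the difference at B3LYP-D3(BJ)/def2-TZVP lies within 1.1 kcal/mol of that; in 260 of the 298 ranked pairs the lower member stays the same; the 0.5 kcal/mol of a difference compares with 6.7 kcal/mol for a reaction energy on its own: at least double; agreement between the two settings is counted; the accuracy of either level is a separate matter. For this pair the rule is off by 1.0 kcal/mol, a miss within the 1.1 kcal/mol that covers eight pairs in ten; at B3LYP-D3(BJ)/def2-SVP as at B3LYP-D3(BJ)/def2-TZVP, the lower reaction energy belongs to the trifluoromethyl member.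

How often such an estimate holds was counted on some computed cases of the class; for further cases it may hold less often.

With the geometries unchanged, a better level, ωB97M-V/def2-TZVP, gives reaction energies of -72.1 kcal/mol for the methyl member and -77.0 kcal/mol for the trifluoromethyl member.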